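Take the structures first, and look at what sits on the reacting atoms: `C[C:8]([CH:1]=[CH2:5])=[CH2:9].CO/[CH:4]=[CH:7]/C=O>>CO[C@H:4]1[CH2:5][CH:1]=[C:8](C)[CH2:9][C@@H:7]1C=O`. In the first molecule the chain runs C5, C1, C8, C9, and C8 carries the methyl group. What do you find on the second molecule? C4 bears the methoxy group and C7 bears the formyl group, and the two are joined by the double bond C4-C7. Which bonds must change? C5-C4 and C9-C7 form, so a six-membered ring closes. C1-C8 rises to a double bond, and C5-C1, C8-C9 and C4-C7 each drop to a single bond. The step drawn here, read from left to right, is a Diels-Alder reaction.

What would you forecast from that alone? The forecaster reasoned from the barrier of a diene with a plain unsaturated aldehyde. The methoxy group should leave the alkene less electron-poor. It should also steady the alkene through conjugation from oxygen to carbonyl. Both effects should make the barrier higher. The pairing of C9 with C7 should bring no special lowering from polarity. For the reaction energy, the forecaster reasoned that two pi bonds become two sigma bonds and that the step should run strongly downhill. The loss of that conjugation and the trans relation of the substituents should temper the gain.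

How high is the climb, then? First the terms: here the level is ωB97M-V/def2-TZVP//B3LYP-D3(BJ)/def2-SVP in the gas phase, energies are told in electronic energy and a barrier is measured from the separated molecules, save where something else is named. This step's numbers are for its exo transition state. Start with the bare electronic energy, where the calculation gives a 25.7 kcal/mol barrier in electronic energy above the separated molecules at ωB97M-V/def2-TZVP//B3LYP-D3(BJ)/def2-SVP in the gas phase. The blind forecast of 22.0 kcal/mol for the barrier in electronic energy above the separated molecules at ωB97M-V/def2-TZVP//B3LYP-D3(BJ)/def2-SVP in the gas phase turned out 3.7 kcal/mol too low.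

Now go through the kinds of energy one at a time. Zero-point energy brings a 26.9 kcal/mol barrier in electronic energy with zero-point energy above the separated molecules at ωB97M-V/def2-TZVP//B3LYP-D3(BJ)/def2-SVP in the gas phase. The enthalpy of activation is the heat content of the saddle point minus that of the separated molecules, with zero-point and thermal motion counted in. For enthalpy you read a 26.3 kcal/mol barrier in enthalpy above the separated molecules at ωB97M-V/def2-TZVP//B3LYP-D3(BJ)/def2-SVP in the gas phase. Free energy brings a 39.6 kcal/mol barrier in free energy (harmonic, 1 atm) above the separated molecules at ωB97M-V/def2-TZVP//B3LYP-D3(BJ)/def2-SVP in the gas phase. Treating the low modes after Grimme yields a 40.2 kcal/mol barrier in free energy (low modes after Grimme, 1 atm) above the separated molecules at ωB97M-V/def2-TZVP//B3LYP-D3(BJ)/def2-SVP in the gas phase. And the standard state? The harmonic treatment has a 37.7 kcal/mol barrier in free energy (harmonic, 1 M) above the separated molecules at ωB97M-V/def2-TZVP//B3LYP-D3(BJ)/def2-SVP in the gas phase, and the Grimme treatment has a 38.3 kcal/mol barrier in free energy (low modes after Grimme, 1 M) above the separated molecules at ωB97M-V/def2-TZVP//B3LYP-D3(BJ)/def2-SVP in the gas phase.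

Where does the step lead? The calculation reports a reaction energy that comes to -38.3 kcal/mol in electronic energy between the separate, relaxed molecules of the two sides at ωB97M-V/def2-TZVP//B3LYP-D3(BJ)/def2-SVP in the gas phase. The blind forecast of -36.0 kcal/mol for the reaction energy in electronic energy between the separate, relaxed molecules of the two sides at ωB97M-V/def2-TZVP//B3LYP-D3(BJ)/def2-SVP in the gas phase turned out 2.3 kcal/mol too high. The step also has a reaction energy that comes to -31.0 kcal/mol in electronic energy between the minima at the two ends of the path at ωB97M-V/def2-TZVP//B3LYP-D3(BJ)/def2-SVP in the gas phase. The geometry method shows a reaction energy that comes to -27.0 kcal/mol in electronic energy between the minima at the two ends of the path at B3LYP-D3(BJ)/def2-SVP in the gas phase.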